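`CO[c:4]1[cH:2][cH:7]c(=O)o[cH:3]1.C[C:1]#[C:8]C>>CO[C:4]1=[CH:2][C@@H:7]2C(=O)O[C@H:3]1[C:8](C)=[C:1]2C`

`O=c1o[cH:3][c:4](C(F)(F)F)[cH:2][cH:7]1.C[C:1]#[C:8]C>>C[C:1]1=[C:8](C)[C@@H:3]2OC(=O)[C@H:7]1[CH:2]=[C:4]2C(F)(F)F`

The pair shown is made of two reactions of a single class: from left to right as drawn, a Diels-Alder reaction of a 2-pyrone with an alkyne each time.

Both reactions have the same alkyne on the left-hand side, with a methyl group on each of C1 and C8, and the same pyrone skeleton beside it: a six-membered ring of five carbons and one oxygen that holds a carbonyl group. Going round this ring from the ring oxygen, the atoms are C3, C4, C2, C7 and the carbonyl carbon. The right-hand side of each reaction is a single bicyclic molecule with C7 and C3 as its bridgeheads. Three two-atom bridges link them: C2 and C4, C1 and C8, and the carbonyl carbon with the ring oxygen. Two bonds are new on the right-hand side, C7-C1 and C3-C8, and no connection of the left-hand side is gone. C1-C8, a triple bond on the left-hand side, is a double bond on the right-hand side. C4-C3 and C7-C2 drop to single bonds, and C2-C4 rises to a double bond. The one group that is changed stands on C4: the methoxy member has a methoxy group there, attached through its oxygen, and the trifluoromethyl member has a trifluoromethyl group, attached through its carbon. On both sides the group sits on an atom whose ring bonds change in order, and C4 takes neither new bond. C4 is next to C3, an end of C3-C8, while C2 stands between C4 and C7, an end of C7-C1.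

One definition serves both members: right-hand side less left-hand side, taken between the separate, relaxed molecules of the two sides; structures are not part of the comparison: reactants and products are the gas-phase ones in both media; the four reaction energies are electronic energies, computed at B3LYP-D3(BJ)/def2-SVP; lower means more negative or less positive, and a lower member is named only where the two differ by more than 1.0 kcal/mol.

The methoxy member has a reaction energy of -40.1 kcal/mol in the gas phase, the trifluoromethyl member one of -36.8 kcal/mol; the two differ by 3.3 kcal/mol, with the methoxy member the lower.

The reaction energies in a conductor-like polarizable continuum model of toluene are -39.0 kcal/mol (the methoxy member) and -36.2 kcal/mol (the trifluoromethyl member); the two differ by 2.8 kcal/mol, with the methoxy member the lower.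

The trifluoromethyl member's reaction energy less the methoxy member's equals the energy of an exchange on paper, in which the trifluoromethyl member's reaction runs forwards and the methoxy member's backwards.

As the medium changes, the methoxy member's reaction energy shifts by +1.1 kcal/mol, the trifluoromethyl member's by +0.6 kcal/mol; the difference between the two changes by 0.5 kcal/mol, from +3.3 kcal/mol to +2.8 kcal/mol.

In this class, where 533 pairs of 315 reactions are counted, 0.3 kcal/mol is the median size of a difference's change, 1.1 kcal/mol that of a reaction energy's shift; in eight pairs out of ten the change is 0.5 kcal/mol or less; of 414 pairs with a lower member in the gas phase, that member is still the lower in the conductor-like model of toluene in 395, the other one in none, and the call is too close in 19; this pair is part of that count.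

For a pair of the class that was not counted, take the difference as it stands in the gas phase and use that value in the conductor-like model of toluene: eight pairs out of ten stay within 0.5 kcal/mol; the lower member stays the lower in 395 of 414 pairs that can be ranked; for a single reaction energy the median shift is 1.1 kcal/mol, two times the difference's 0.3 kcal/mol or more; agreement between the two settings is counted; the accuracy of the continuum model is a separate matter.

Carried over unchanged, this pair's difference would be off by 0.5 kcal/mol, within the 0.5 kcal/mol allowed; the ranking is the same both times: the methoxy member lies lower in the gas phase and in the conductor-like model of toluene.

How often such an estimate holds was counted on some computed cases of the class; for further cases it may hold less often.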